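`CS[C:7](=[S:2])[O:8][C@@H:6](CC(C)C)[CH3:5]>>CS[C:7]([SH:2])=[O:8].CC(C)C[CH:6]=[CH2:5]`

`CS[C:7](=[S:2])[O:8][C@@H:6](C(C)(C)C)[CH3:5]>>CS[C:7]([SH:2])=[O:8].CC(C)(C)[CH:6]=[CH2:5]`

The two reactions shown share their class: either one, taken from left to right as drawn, is a Chugaev elimination.

Both reactions share one reacting core. On each left-hand side stands a single molecule in which C7 bears a methylthio group, a double bond to S2 and a single bond to O8; O8 is joined to C6, and C6 carries C5, a methyl carbon that holds H5 among its hydrogens. On each right-hand side stand two separate molecules. One is identical in the two reactions and holds C7, O8, S2 and H5; the other is an alkene built on C5 and C6. The right-hand side has an H5-S2 bond that the left-hand side lacks, and the H5-C5 and C6-O8 bonds are gone. C5-C6 rises to a double bond, O8-C7 rises to a double bond, and C7-S2 drops to a single bond. The one group changed from member to member is the group on C6: an isobutyl group in the isobutyl member, joined through a methylene carbon, and a tert-butyl group in the tert-butyl member, joined through a quaternary carbon. On the left-hand side it sits directly on C6, an atom whose bonds change. On the right-hand side it remains on C6, now an alkene carbon, and the sulfur-bearing product holds none of it.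

Only the medium changes; the reaction energies stay electronic and at B3LYP-D3(BJ)/def2-SVP; right-hand side less left-hand side, taken between the separate, relaxed molecules of the two sides: that is either member's reaction energy; the four numbers rest on the structures optimised in the gas phase; a difference of 1.0 kcal/mol or less is too close to call; above that, the lower reaction energy is the more negative or less positive one.

For the reaction energy in the gas phase the calculation returns 18.8 kcal/mol for the isobutyl member and 14.6 kcal/mol for the tert-butyl member; the two differ by 4.2 kcal/mol, with the tert-butyl member the lower.

In a conductor-like polarizable continuum model of toluene the reaction energy of the isobutyl member is 18.4 kcal/mol and that of the tert-butyl member 14.4 kcal/mol: the tert-butyl member is lower in reaction energy by 4.0 kcal/mol.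

The difference, the tert-butyl member's reaction energy less the isobutyl member's, is what a formal exchange would cost or give: the tert-butyl member's reaction forwards together with the isobutyl member's backwards.

As the medium changes, the isobutyl member's reaction energy shifts by -0.4 kcal/mol, the tert-butyl member's by -0.2 kcal/mol; the difference between the two changes by 0.2 kcal/mol, from -4.2 kcal/mol to -4.0 kcal/mol.

For 75 pairs from 92 reactions of the class, the median sizes are 0.6 kcal/mol for the shift of a reaction energy and 0.2 kcal/mol for the change of a difference; in eight pairs out of ten the change stays at 0.5 kcal/mol or less; for the 61 pairs that can be ranked in the gas phase, the ranking in the conductor-like model of toluene is the same in 60, reversed in none and too close to call in 1; this pair was itself counted.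

Looking ahead to the next pair of this class, take the difference as it stands in the gas phase and use that value in the conductor-like model of toluene: eight pairs out of ten stay within 0.5 kcal/mol; the lower member stays the lower in 60 of 61 pairs that can be ranked; one reaction energy alone shifts by 0.6 kcal/mol in the median, at least double the 0.2 kcal/mol of a difference; the counts compare one setting with the other and give no verdict on the continuum model.

Held against that rule, this pair's difference changes by 0.2 kcal/mol, within the rule's 0.5 kcal/mol; the ranking is the same both times: the tert-butyl member lies lower in the gas phase and in the conductor-like model of toluene.

How often such an estimate holds was counted on some computed cases of the class; for further cases it may hold less often.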